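Which bonds have to be made and broken in `c1cc([C@H:9]2[CH:3]=[CH:2][CH2:1]2)co1>>c1cc(/[CH:9]=[CH:3]\[CH:2]=[CH2:1])co1`? As drawn, from left to right, this step is an electrocyclic ring opening of a cyclobutene. Look at the left side with me. You have a four-membered carbon ring of C9, C3, C2 and C1. C3 and C2 share the one double bond of that ring. C1 is a methylene carbon joined to C2 and to C9. C9 bears a hydrogen and a furan ring, attached through a ring carbon that has no bond to the ring oxygen. The drawing gives C9 a defined configuration as the stereocentre of the reactant. What about the furan ring itself? None of its atoms carries a label, and none of its bonds stands among those that change. The same goes for the bond joining it to C9. So what must be broken? C9-C1 breaks, and that is the one bond lost outright. What must be made? No pair of atoms gets a new bond. Three bonds of the ring change their order. C9-C3 rises to a double bond. C2-C1 rises to a double bond. C3-C2 drops to a single bond. Where does that leave you on the right side? The ring is gone, and the four carbons form an open chain with two double bonds. C1 is now a terminal methylene. C9 keeps its hydrogen and the furan ring, and the stereocentre is gone. What does the drawing say of the new C9-C3 double bond? The furan ring and C2 stand on the same side of it. Geometries from B3LYP-D3(BJ)/def2-SVP; on them electronic energies in the gas phase, barriers from the reactant at its lowest located minimum. This step's barrier reads 35.5 kcal/mol at B3LYP-D3(BJ)/def2-SVP and 33.7 kcal/mol at B3LYP-D3(BJ)/def2-TZVP, a move by -1.8 kcal/mol. Of its class 208 steps are computed alike: for them that move has a median of -2.1 kcal/mol, and eight of ten lie between -2.4 kcal/mol and -1.6 kcal/mol: this step lies inside that span. What to allow for on a next step of this class computed alike: 0.5 kcal/mol around the barrier at B3LYP-D3(BJ)/def2-SVP with the class's median added, as in eight of ten or more of these steps. This step's own sum, 33.4 kcal/mol, misses its barrier at B3LYP-D3(BJ)/def2-TZVP by 0.3 kcal/mol: within the allowance; without the median added the miss is 1.8 kcal/mol; this step is one of the 208 steps counted.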